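Drawn as `[O-:9][C@](OC(C)(C)C)(Oc1ccccc1)[NH2+:6]C[C@H]1O[C@@H](c2c[nH]cn2)C=C1.[c:3]1([nH:8]cccc1)=[O:5]>>c1ccc(cc1)O[C@@]([NH:6]C[C@@H]1C=C[C@@H](O1)c1c[nH]cn1)(OC(C)(C)C)[OH:9].c1cc[n:8][c:3]([OH:5])c1`, the step has two bonds to make, O9-H8 and H6-O5, and two to break, N6-H6 and N8-H8. The change drawn is a proton relay through 2-pyridone that turns a zwitterionic tetrahedral adduct into the neutral form.

In the substrate, one tetrahedral carbon bears O9, with a formal negative charge, and N6, with a formal positive charge, beside a tert-butoxy group and a phenoxy group. N6 carries two hydrogens, one of them H6, and a methylene group that joins it to an oxygen-containing ring with a carbon-carbon double bond and an imidazolyl group. In the pyridone, N8 carries H8 and is bonded to C3, which holds O5 as a carbonyl oxygen. In the products, O9 bears the former H8, O5 bears the former H6, and N8 carries no hydrogen; O5-C3 becomes single. Each of the two hydrogens therefore changes partners, and the pyridone gives up one hydrogen and takes up another.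

How long are the two bonds to break in the reactants? The calculation shows N6-H6 measuring 1.05 Å at the start of the path and an N8-H8 distance of 1.05 Å at the path's reactant end. Which of them is the longer at the transition state? N6-H6 at the transition state, 1.19 Å, is shorter than N8-H8, 1.29 Å. And which of the two new bonds is the longer in that structure? H6-O5 in the transition state, 1.31 Å, is longer than O9-H8, 1.19 Å. For comparison, the computed structure has O9-H8 measuring 1.00 Å at the path's product end and an H6-O5 distance of 1.00 Å at the path's end.

In what follows, the bond orders are Wiberg values, from GFN2-xTB. What do these bonds look like in terms of bond order? Around H6, the computed saddle point has N6-H6 with a bond order of 0.54 at the transition state and H6-O5 with a bond order of 0.34. Around H8, the calculation returns N8-H8 with a bond order of 0.42 and O9-H8 with a bond order of 0.45. Within the pyridone, the same structure has O5-C3 with a bond order of 1.35.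

How high is the saddle point, and where does the step finish? For the energies, the scale is gas-phase free energy (1 atm, 298 K, low modes after Grimme), from the path's first minimum, save where noted; at the start of the path the molecules form one complex. Both geometries and energies were taken from the neural network potential OrbMol v2. For this step the calculation finds a barrier of 1.7 kcal/mol. Its balance comes out as a -2.2 kcal/mol reaction energy between the minima at either end, where the products lie together as one complex. The barrier belongs to a single initial conformer. The potential imitates ωB97M-V in def2-TZVPD. The energy of the saddle point was lowered by three tenths of a kcal/mol, a shift fitted to DFT on similar steps.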